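`C[Si:6](C)(C)[N:8](C1CC1)[CH:4]=[O:3]`

Nitrogen N8 of the reactant `C[Si:6](C)(C)[N:8](C1CC1)[CH:4]=[O:3]` carries three groups as drawn: a trimethylsilyl group through Si6, a cyclopropyl group, and the formyl carbon C4. The reaction as drawn is `C[Si:6](C)(C)[N:8](C1CC1)[CH:4]=[O:3]>>C[Si:6](C)(C)[O:3]/[CH:4]=[N:8]/C1CC1`. The step drawn here, read from left to right, is a 1,3-shift of a silyl group from nitrogen to oxygen.

In the reactant, Si6 bears three methyl groups besides its bond to N8. C4 bears one hydrogen and is doubly bonded to O3, and O3 carries no further substituent. N8, C4 and O3 thus make up a chain of three atoms, with Si6 attached at the nitrogen end and the oxygen end free. Both N8 and O3 are joined to C4, and no bond between N8 and O3 is drawn on either side. The cyclopropyl group is a three-membered ring, attached through one of its carbons. Neither side of the reaction carries a formal charge, and the two species are isomers.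

Four bonds change. Si6-N8 breaks, and Si6-O3 forms as a new bond. N8-C4 rises to a double bond, and C4-O3 drops to a single bond. In the product `C[Si:6](C)(C)[O:3]/[CH:4]=[N:8]/C1CC1`, O3 now bears Si6 and C4, C4 bears its hydrogen and the new double bond, and N8 bears the cyclopropyl group and no silicon. That double bond is drawn with O3 and the cyclopropyl group trans across it.

Barriers from the reactant at its lowest located minimum, in electronic energy, in the gas phase, on geometries optimised at B3LYP-D3(BJ)/def2-SVP. This step's barrier reads 20.4 kcal/mol at B3LYP/def2-SVP and 21.6 kcal/mol at B3LYP-D3(BJ)/def2-SVP, a move by +1.2 kcal/mol. In its class, 137 steps computed alike, the same change comes to +1.0 kcal/mol in the median and to between +0.6 kcal/mol and +1.5 kcal/mol in eight of ten: this step lies inside that span. Add the class's median to a barrier at B3LYP/def2-SVP: in eight of ten or more of these steps the sum lay within 0.5 kcal/mol of the barrier at B3LYP-D3(BJ)/def2-SVP; on a next step of the class allow for as much. For this step too the sum came within the allowance: 21.4 kcal/mol, 0.2 kcal/mol from its barrier at B3LYP-D3(BJ)/def2-SVP; taken as it is, the barrier at B3LYP/def2-SVP misses that at B3LYP-D3(BJ)/def2-SVP by 1.2 kcal/mol; this step is one of the 137 steps counted.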